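Methyl member: `C1CC1[C:3]#[N+:7][O-:9].C[C:5]#[CH:4]>>C[c:5]1[c:3](C2CC2)[n:7][o:9][cH:4]1`

Methoxy member: `C1CC1[C:3]#[N+:7][O-:9].CO[C:5]#[CH:4]>>CO[c:5]1[c:3](C2CC2)[n:7][o:9][cH:4]1`

Each of the two reactions drawn here, read from left to right, is a 1,3-dipolar cycloaddition of a nitrile oxide to an alkyne.

One change separates the two drawings: C5 of the alkyne carries a methyl group in the methyl member and a methoxy group, attached through its oxygen, in the methoxy member. Everything else is shared. Note to self on the partners: the nitrile oxide is cyclopropyl nitrile oxide, with the cyclopropane ring on C3, a triple bond C3-N7, formal plus on N7 and formal minus on O9. The alkyne is propyne in the methyl member and methoxyacetylene in the methoxy member; in both, C4 is the terminal carbon and bears a hydrogen. Two bonds form: C3-C5 and O9-C4. Nothing breaks outright: C3-N7 and C5-C4 are triple bonds in the reactants and stand as double bonds in the product ring. The changed group sits directly on C5, an atom that gains a bond, C3-C5. Each product is an isoxazole, a five-membered ring of C3, N7, O9, C4 and C5, with the cyclopropane ring on C3, hydrogen on C4, and methyl or methoxy on C5.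

Two barriers that lie 1.0 kcal/mol or less apart count as too close to call; each structure is the one optimised in the gas phase, and the solvent model is laid on it by a single point; a barrier means, for both members, the height above the separated molecules; the kind of energy and the level stay the same throughout: electronic energy, at B3LYP-D3(BJ)/def2-SVP.

The methyl member's barrier stands at 12.3 kcal/mol and the methoxy member's at 10.8 kcal/mol in the gas phase; the methoxy member's is the lower by 1.5 kcal/mol.

For the methyl member the barrier in a conductor-like polarizable continuum model of toluene is 13.3 kcal/mol, for the methoxy member it is 12.2 kcal/mol: the two lie 1.1 kcal/mol apart, and the methoxy member has the lower barrier.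

From the gas phase to the conductor-like model of toluene the methyl member's barrier moves by +1.0 kcal/mol and the methoxy member's by +1.4 kcal/mol; the gap between the two, counted as the methoxy member's barrier less the methyl member's, changes from -1.5 kcal/mol to -1.1 kcal/mol, by 0.4 kcal/mol.

For the 101 pairs counted in this class, which 82 reactions make up, a barrier's move has a median size of 1.1 kcal/mol, a gap's move one of 0.2 kcal/mol, and eight of ten gaps move by no more than 0.4 kcal/mol; where the gap is called in the gas phase, in 51 pairs, the order holds in the conductor-like model of toluene in 46, turns in none and is too close to call in 5; the count holds this pair too.

As for a further pair of this class, the gap in the conductor-like model of toluene is estimated as the gap in the gas phase, plus or minus 0.4 kcal/mol in eight cases of ten; the barriers themselves move at least twice as far: 1.1 kcal/mol in the median against 0.2 kcal/mol; these numbers leave aside how near the continuum model comes to the truth.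

For this pair the gap's move is 0.4 kcal/mol: within the 0.4 kcal/mol of eight in ten; the methoxy member has the lower barrier in the gas phase and in the conductor-like model of toluene alike: the order holds.

How often such an estimate holds was counted on some computed cases of the class; for further cases it may hold less often.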